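`c1cc(/[CH:6]=[CH:8]/[CH2:5][O:2][CH:7]=[CH2:1])ccn1`

A: Begin with the ring of six reacting atoms: C1, C7, O2, C5, C8, C6. In `c1cc(/[CH:6]=[CH:8]/[CH2:5][O:2][CH:7]=[CH2:1])ccn1` five bonds of that ring are already drawn, and the ends, C1 and C6, are not joined.
B: And the pyridine ring?
A: It stands on C6 and takes no part in the list of changing bonds. C1-C6 forms. O2-C5 breaks. C7-O2 rises to a double bond, and so does C5-C8. C1-C7 drops to a single bond, and so does C8-C6. The outcome is the aldehyde `c1cc([C@H:6]([CH2:1][CH:7]=[O:2])[CH:8]=[CH2:5])ccn1`, with a new stereocentre at C6.
B: What shape has the ring at the saddle point?
A: The located transition state is a boat.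
B: Then my question is how high it lies. And above what, and by which method?
A: A convention is needed for that: the level is ωB97M-V/def2-TZVP//B3LYP-D3(BJ)/def2-SVP in the gas phase and the energies are given in electronic energy, unless something else is named; a barrier is counted from the reactant at its lowest located minimum.
B: Good. How high, then?
A: With that convention the saddle point stands at a barrier of 38.4 kcal/mol in electronic energy above the reactant at its lowest located minimum at ωB97M-V/def2-TZVP//B3LYP-D3(BJ)/def2-SVP in the gas phase.
B: Is the lowest minimum also the one in which the path ends on the reactant side?
A: That end of the path is a starting point of its own, and from it the calculation finds a barrier of 37.5 kcal/mol in electronic energy above the minimum at the reactant end of the path at ωB97M-V/def2-TZVP//B3LYP-D3(BJ)/def2-SVP in the gas phase.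
B: Same saddle point, two zeros. Now hold the geometries and change the method. What comes out?
A: Side by side: keeping the structures of the saddle point and of the minima on both sides as B3LYP-D3(BJ)/def2-SVP gave them, the barrier in electronic energy above the reactant at its lowest located minimum in the gas phase is 32.0 kcal/mol at B3LYP-D3(BJ)/def2-SVP, 36.0 kcal/mol at PBE0-D3(BJ)/def2-SVP, 39.8 kcal/mol at ωB97X-D/def2-SVP, 37.9 kcal/mol at ωB97X-D/def2-TZVP and 38.4 kcal/mol at ωB97M-V/def2-TZVP.
B: And as shifts against the method of the geometries?
A: For one functional, set against B3LYP-D3(BJ)/def2-SVP, PBE0-D3(BJ)/def2-SVP//B3LYP-D3(BJ)/def2-SVP raises the barrier, counted from the reactant at its lowest located minimum, by 4.0 kcal/mol, both in electronic energy in the gas phase.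
B: The range-separated one, in both basis sets?
A: In the first basis, set against B3LYP-D3(BJ)/def2-SVP, ωB97X-D/def2-SVP//B3LYP-D3(BJ)/def2-SVP raises the barrier, counted from the reactant at its lowest located minimum, by 7.8 kcal/mol, both in electronic energy in the gas phase. In the second, set against B3LYP-D3(BJ)/def2-SVP, ωB97X-D/def2-TZVP//B3LYP-D3(BJ)/def2-SVP raises the barrier, counted from the reactant at its lowest located minimum, by 6.0 kcal/mol, both in electronic energy in the gas phase.
B: Last, the medium. What does a continuum do to this climb?
A: For acetonitrile, going from the gas phase to a conductor-like polarizable continuum model of acetonitrile at B3LYP-D3(BJ)/def2-SVP, in electronic energy, lowers the barrier, counted from the reactant at its lowest located minimum, by 1.3 kcal/mol. With the other acetonitrile model, going from the gas phase to the SMD (solvation model based on density) continuum model of acetonitrile at B3LYP-D3(BJ)/def2-SVP, in electronic energy, moves the barrier, counted from the reactant at its lowest located minimum, by 0.8 kcal/mol, which counts as about the same.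
B: And toluene?
A: In one model, going from the gas phase to a conductor-like polarizable continuum model of toluene at B3LYP-D3(BJ)/def2-SVP, in electronic energy, moves the barrier, counted from the reactant at its lowest located minimum, by 0.7 kcal/mol, which counts as about the same. In the other, going from the gas phase to the SMD (solvation model based on density) continuum model of toluene at B3LYP-D3(BJ)/def2-SVP, in electronic energy, moves the barrier, counted from the reactant at its lowest located minimum, by 0.4 kcal/mol, which counts as about the same.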